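Notes to self on one step, `[N:2]#[C:9][CH2:7][C:4](=[O:1])[CH3:3]>>[O+:1]#[C-:4].[N:2](=[C:9]=[CH2:7])[CH3:3]`. Reading the reactant `[CH3:3][C:4](=[O:1])[CH2:7][C:9]#[N:2]` as drawn: the carbonyl carbon C4 carries the oxygen O1, the methyl carbon C3 and the methylene carbon C7. C7 in turn carries the cyano group, C9 triply bonded to N2. The products are `[C-:4]#[O+:1]` and `[CH2:7]=[C:9]=[N:2][CH3:3]`. To get there, C3-C4 breaks, C4-C7 breaks, and C3-N2 forms. C4 keeps only O1. The methyl group, bonded to C4 in the reactant, is bonded to N2 in the product. The reacting atoms C3, C4, C7, C9 and N2 make a ring of five atoms at the saddle point.

What would one guess from the structures alone? The forecaster reasoned that a saturated methyl carbon has no lone pair or pi system to support a bridging position between C4 and N2. It reasoned that the nitrile nitrogen should be a weak acceptor until the cyano triple bond has begun to loosen. On the other side, the forecaster thought that the cyano group could spread the negative charge building on C7, C9 and N2, and that the very stable departing carbonyl fragment should keep the cost from being greater. The methyl was expected to be almost detached from C4 while only weakly held by N2, so the forming contact should be the longer of the two and the breaking bond should be further along.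

The data set of Grambow, Pattanaik and Green gives the saddle point and the energies at B97-D3/def2-mSVP: electronic energies in the gas phase, each side as the set optimised it, the molecules of a side together as one complex. Ours, at B3LYP-D3(BJ)/def2-SVP on the set's geometries, are the bond orders (Wiberg, IAO basis), the IAO charges and any energy named at that level. The set checked that the motion of the imaginary mode fits the bonds that change, and it reports no path followed down from the saddle point.

How long are the three contacts at the saddle point? The calculation gives lengths of 2.24 Å for C3-N2 and 2.50 Å for C3-C4 and 2.25 Å for C4-C7 at the transition state. For reference, the same geometries show C3-C4 measuring 1.51 Å in the reactant and C4-C7 measuring 1.56 Å. On the forming contact: the blind forecast of 2.20 Å for C3-N2 at the transition state is 0.04 Å shorter than the calculated value and counts as a hit. On the breaking methyl bond: the forecast of 2.10 Å for C3-C4 is 0.40 Å shorter than the calculated value. The guess that the forming contact would be the longer of the two does not hold: C3-N2 is shorter than C3-C4 at the transition state.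

How far has each bond come in bond order? For the new bond, C3-N2 has made 39% of its change in bond order. For the two bonds at the carbonyl carbon, C3-C4 has made 72% of its change in bond order, and C4-C7 has made 71% of its change in bond order. On the methyl carbon's two bonds: the blind forecast that C3-C4 would be further along than C3-N2 at the transition state holds: at the transition state, C3-C4 is further along than C3-N2. On where the saddle point stands overall: the transition state is late.

What about the carbonyl carbon itself? Its charge goes with the picture of a departing fragment: the calculation gives C4 with a charge of 0.40 e in the reactant and C4 with a charge of 0.17 e at the transition state.

How high is the climb? The calculation gives a barrier above the reactant that comes to 87.0 kcal/mol. On the barrier: the blind forecast of 68.0 kcal/mol for the barrier lies 19.0 kcal/mol under the calculated value. Comparing the two sides, the calculation gives a 32.9 kcal/mol reaction energy. For the way back the calculation gives a reverse barrier of 54.1 kcal/mol above the products' complex.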